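On seeing `C=CC[N:6]=[N+:2]=[N-:9].CN(C)/[CH:3]=[CH:7]/C#N>>C=CC[N:6]1[N:2]=[N:9][C@H:3](N(C)C)[C@H:7]1C#N`, the forecaster reasoned that the alkene was strongly polarized. As drawn, from left to right, this step is a 1,3-dipolar cycloaddition of an azide to an alkene. In the drawing, partner A is `C=CC[N:6]=[N+:2]=[N-:9]`, which bears N2, N6 and N9, and partner B is `CN(C)/[CH:3]=[CH:7]/C#N`, which bears C3 and C7. C3 bears the dimethylamino group, C7 bears the cyano group, and N6 carries the allyl chain. Two bonds form, N6-C7 and N9-C3, and a ring of five atoms closes through N6, N2, N9, C3 and C7. In the same step C7-C3 drops to a single bond, and N6-N2 drops to a single bond.

The forecaster argued that the dimethylamino group on C3 would push electron density through the double bond toward the cyano group on C7. It reasoned that C7 would carry the excess density, and that C3 would be the electron-poor carbon. To the forecaster, N9 would hold the more available lone-pair character of the azide, but this was a mistake, as the nucleophilic end of an azide is the substituted nitrogen, here N6. The forecaster also wrongly judged N6 to be the end that better accepts density, which in an azide is the terminal nitrogen, here N9. Matching these ends as it saw them, it expected the strongest early interaction between N9 and C3. N9-C3 should then be the shorter of the two forming bonds at the transition state, and N6-C7 should remain the longer. The forecaster pictured a transition state with partially formed bonds and partially pyramidalized carbons. Such a structure would sit close neither to reactant nor to product, so the forecaster concluded that it would be central. The forecaster reasoned that the competing donor and acceptor would deactivate the alkene toward this step. It expected a further penalty in free energy from bringing two molecules together and freezing rotations, including those of the flexible allyl chain.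

The path has a single stage. Between the terminal nitrogen and C3, the optimised saddle point has N9-C3 at 2.09 Å at the transition state, and the forecast of 2.05 Å for N9-C3 came out 0.04 Å too short, which counts as a hit. At the other end of the azide, the same structure holds N6-C7 at 2.01 Å; the forecast of 2.35 Å for N6-C7 came out 0.34 Å too long. N6-C7 at the transition state, 2.01 Å, is shorter than N9-C3, 2.09 Å. The forecast that N9-C3 would be the shorter forming bond does not hold. The finished ring carries N6-C7 at 1.46 Å at the product end of the path and N9-C3 at 1.50 Å.

How far have the bonds changed at the saddle point? By bond order is meant the Wiberg bond order in the IAO basis, by charge the IAO charge, at B3LYP-D3(BJ)/def2-SVP. The two new links stand at an N6-C7 bond order of 0.41 at the transition state and an N9-C3 bond order of 0.40. N6-C7 has made 43% of its change in bond order, and N9-C3 has made 42% of its change in bond order. The two forming bonds have made 42% of their change in bond order on average. Inside the old frameworks of the two molecules, the structure keeps an N6-N2 bond order of 1.39, a C7-C3 bond order of 1.29 and an N2-N9 bond order of 2.02. The geometry has a synchronicity of 1.00 at the transition state. At the transition state, N6-C7 and N9-C3 are about equally far along. The blind forecast that the transition state would be central holds: this is a central transition state.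

The frontier orbitals of the separated molecules come next. Partner A has the HOMO of partner A at -7.0 eV at B3LYP-D3(BJ)/def2-SVP and the LUMO of partner A at -0.8 eV at B3LYP-D3(BJ)/def2-SVP. Partner B has the HOMO of partner B at -5.9 eV at B3LYP-D3(BJ)/def2-SVP and the LUMO of partner B at -0.4 eV at B3LYP-D3(BJ)/def2-SVP. The gap from the HOMO of partner B to the LUMO of partner A at B3LYP-D3(BJ)/def2-SVP, 5.1 eV, is smaller than the gap from the HOMO of partner A to the LUMO of partner B at B3LYP-D3(BJ)/def2-SVP, 6.6 eV.

What remains is the energy of the step. Unless something else is named, an energy here is a free energy (harmonic, 1 atm) at ωB97M-V/def2-TZVP on geometries from B3LYP-D3(BJ)/def2-SVP in the gas phase and a barrier is counted from the separated molecules. Between the two ends of the step lies a -2.5 kcal/mol reaction energy at ωB97M-V/def2-TZVP//B3LYP-D3(BJ)/def2-SVP in the gas phase, in free energy (harmonic, 1 atm), between the separate, relaxed molecules of the two sides. The climb to the saddle point can be split into the cost of bending each molecule and the attraction between them. The 29.4 kcal/mol of electronic energy to distort partner A, the 13.9 kcal/mol of electronic energy to distort partner B and the electronic interaction energy of -22.6 kcal/mol between them add up to the barrier of 20.7 kcal/mol in electronic energy above the separated molecules at B3LYP-D3(BJ)/def2-SVP in the gas phase. The climb in free energy comes out as a barrier of 40.2 kcal/mol at ωB97M-V/def2-TZVP//B3LYP-D3(BJ)/def2-SVP in the gas phase, in free energy (harmonic, 1 atm), above the separated molecules. The blind forecast of 29.0 kcal/mol for the barrier in free energy (harmonic, 1 atm) above the separated molecules at ωB97M-V/def2-TZVP//B3LYP-D3(BJ)/def2-SVP in the gas phase came out 11.2 kcal/mol too low.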